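Begin at the drawing, `CN1CCN(c2ccc3c(n2)[n:10]([CH2:3][CH2:8]C)[c:2](-[c:5]2[cH:4]ccc[c:6]2[O:9]C)[n:1]3)CC1`, molecule A, and your question about spinning its rings answers itself step by step. Start at the methyl group on the far end. It sits on a nitrogen of a saturated six-membered ring, and the second nitrogen of that ring is bonded to a pyridine ring. The pyridine ring is fused to a five-membered ring with two nitrogens, N10 and N1, and between them stands C2. N10 carries a propyl chain, which begins at C3. From C2 a single bond, C2-C5, leads out to a benzene ring, and that bond is the moving part.

The second drawing is `C[O:14][c:19]1ccc[n:13][c:15]1-[n:20]1[cH:12]cn[c:18]1[S@+:17](Cc1ccccc1N1CCCCC1)[O-:16]`, molecule B. Here the walk opens at a saturated six-membered ring with one nitrogen, which sits on a benzene ring. A methylene link runs from that benzene ring to S17, which holds O16 and is bonded to C18 of a five-membered ring with two nitrogens. Next to C18 stands N20, and from N20 a single bond, N20-C15, leads out to a pyridine ring.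

The step, each time, is the passage of two linked aromatic rings through a common plane. Both axes join a five-membered ring with two nitrogens to a six-membered aromatic ring. The neural network potential OrbMol v2 yielded both geometries and energies. The axis of molecule A runs from carbon to carbon, that of molecule B from nitrogen to carbon, and the outer ring is benzene in one and pyridine in the other.

Read the neighbours first. Of the four atoms beside the axis of molecule A, C6 bears a methoxy group, C4 bears a hydrogen, N10 bears a methylene carbon and N1 is bare. In the flat form of molecule A N10 lines up with C4, and N1 with C6. In the starting form the twist about C2-C5 of molecule A is about 55°, at the top of the barrier 1°, in the final form about 60°. At the top of the barrier the torsion N10-C2-C5-C6 of molecule A comes to 180°. Where N10 of molecule A passes C4, the nearest approach is H3···H4 at 1.83 Å. At the top of the barrier, where N1 of molecule A meets C6, N1···O9 is down to 2.60 Å. The angle C2-C5-C6 of molecule A reads 121° at the top of the barrier, against 123° in the starting form and 121° in the final form. The group joined through C3-N10 of molecule A turns as well, and the torsion angle C8-C3-N10-C2 of molecule A is -76° at the top of the barrier.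

The measure is gas-phase electronic energy, from the starting minimum. The profile opens with a climb of 9.9 kcal/mol to the saddle point for molecule A. Each barrier comes from one starting conformer only. The end of molecule A lies at 0.1 kcal/mol against the start, which counts as level. The potential mimics ωB97M-V/def2-TZVPD.

Now read the second molecule the same way. Next to the axis of molecule B, C18 bears a sulfur substituent, C12 bears a hydrogen, C19 bears a methoxy group and N13 is bare. At the top of the barrier C18 of molecule B faces N13 and C12 faces C19. At the top of the barrier the twist about N20-C15 of molecule B comes to 5°; it is about 55° in the starting form and about 45° in the final form. At the top of the barrier the torsion C18-N20-C15-C19 of molecule B comes to 176°. N20-C15 of molecule B is 1.42 Å at all three points. On the edge where C18 of molecule B faces N13, the closest contact at the top of the barrier is S17···N13 at 2.73 Å. Where C12 of molecule B passes C19, the nearest approach is H12···O14 at 2.14 Å. The angle N20-C15-N13 of molecule B goes from 116° in the starting form to 114° at the top of the barrier and to 116° in the final form. A turn about C18-S17 of molecule B comes with the motion, and the dihedral angle N20-C18-S17-O16 of molecule B is 80° at the top of the barrier.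

Its profile has a saddle point 4.2 kcal/mol above the start for molecule B, followed by a return barrier of molecule B of 1.4 kcal/mol. The end of molecule B lies 2.8 kcal/mol above the start. A single saddle point was located per molecule, and others may exist. Now set the two climbs side by side. Molecule A has the higher barrier, 5.7 kcal/mol above that of molecule B. Look back at the drawings, with a benzene ring on one axis and a pyridine ring on the other. These are different molecules, so a gap in barrier need not come from the axis alone.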